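In `C[CH:4]=[N+:1]=[N-:5].C/[N:7]=[CH:3]/CC(F)(F)F>>C[C@H:4]1[N:1]=[N:5][N:7](C)[C@H:3]1CC(F)(F)F`, which bonds have to be made and which have to be broken among C4, N1, N5, N7 and C3?

The step drawn here, read from left to right, is a 1,3-dipolar cycloaddition of a diazo compound to an imine.

Two bonds form: C4-C3 joins the two carbons, and N5-N7 joins the end nitrogen of the diazo group to the imine nitrogen. No bond breaks outright. C4-N1 drops to a single bond, and C3-N7 drops to a single bond. N1-N5 is drawn double in the diazo compound and double in the product.

What does the diazo compound bring? It is `C[CH:4]=[N+:1]=[N-:5]`, a chain of C4, N1 and N5. C4 carries a methyl group and one hydrogen. N1, in the middle of the chain, bears the formal positive charge, and N5, at its end, bears the formal negative charge.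

What does the imine bring? It is `C/[N:7]=[CH:3]/CC(F)(F)F`, a neutral molecule with no formal charges. N7 carries a methyl group. C3 carries one hydrogen and a methylene group, and that methylene group carries the trifluoromethyl group.

Which atoms make up the ring at the saddle point? The reacting atoms form a ring of five atoms there: C4, N1, N5, N7 and C3.

What is new in the product? `C[C@H:4]1[N:1]=[N:5][N:7](C)[C@H:3]1CC(F)(F)F` holds a five-membered ring with three nitrogen atoms in a row, closed by the new bonds C4-C3 and N5-N7. C4 and C3 are now stereocentres, each drawn with a defined configuration. N7 now has three single bonds, and N1 and N5 carry no formal charge.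

Gas phase, electronic energies, barriers from the separated molecules; the geometries come from B3LYP-D3(BJ)/def2-SVP.

This step's barrier is 19.8 kcal/mol at M06-2X/def2-TZVP and 18.1 kcal/mol at ωB97M-V/def2-TZVP: it moves by -1.7 kcal/mol.

Among the 61 steps of its class computed alike the median move is -1.8 kcal/mol; between -2.4 kcal/mol and -0.9 kcal/mol lie eight of ten: this step lies inside that span.

In eight of ten or more of these steps the class's median, added to the barrier at M06-2X/def2-TZVP, gave the barrier at ωB97M-V/def2-TZVP to within 0.9 kcal/mol: on a next step of the class computed alike allow for that much.

This step's own sum, 18.0 kcal/mol, misses its barrier at ωB97M-V/def2-TZVP by 0.1 kcal/mol: within the allowance; with nothing added the two barriers lie 1.7 kcal/mol apart; this step is one of the 61 steps counted.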